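Read from the structures, the step `O=[C:3]=[CH:2]Cl.COC(=O)[CH:6]=[O:7]>>COC(=O)[C@H:6]1[C@@H:2](Cl)[C:3](=O)[O:7]1` brings a chlorine atom to one reacting carbon and an ester group to another. The chlorine sits on C2 of the ketene `O=[C:3]=[CH:2]Cl`, the terminal carbon of the chain whose central carbon is C3. The methyl ester group sits on C6 of `COC(=O)[CH:6]=[O:7]`, the aldehyde carbon, which is double-bonded to O7. The right-hand side holds one molecule, `COC(=O)[C@@H:6]1[O:7][C:3](=O)[C@@H:2]1Cl`. The step drawn here, read from left to right, is a [2+2] cycloaddition of a ketene with a carbonyl compound to a beta-lactone. Two bonds form and join the two reactants. C2-C6 is a new carbon-carbon bond, between the chlorine-bearing carbon of the ketene and the ester-bearing carbon of the aldehyde. C3-O7 is a new carbon-oxygen bond, between the central carbon of the ketene and the aldehyde oxygen. No connection between atoms is lost: C2-C3 drops to a single bond, and C6-O7 drops to a single bond. The product contains a four-membered ring of three carbon atoms and one oxygen atom. C3 has two double bonds in the ketene and one in the product, to the oxygen outside the ring. O7 has one neighbouring atom on the left-hand side and two on the right-hand side. C2 and C6 each have three neighbouring atoms on the left-hand side and four on the right-hand side, and the product is drawn with a defined configuration at both. Each reaction energy is the difference between the separate, relaxed molecules of the two sides: what the product side has, less what the reactant side has; throughout this class two molecules become one; the level is B3LYP-D3(BJ)/def2-SVP in the gas phase, for geometries and harmonic frequencies too; 298.15 K, every species an ideal gas at 1 atm. The electronic reaction energy of this step, -40.1 kcal/mol, becomes -22.5 kcal/mol in free energy: the correction amounts to +17.6 kcal/mol. +14.2 kcal/mol is the entropy term by itself: two freely moving molecules have become one, which trades translation and rotation for vibration; the remaining +3.4 kcal/mol of the correction comes from zero-point energy and thermal enthalpy. Over 22,021 computed steps of every class in which two molecules become one (up to 28 non-hydrogen atoms), the corrections centre on a median of +18.1 kcal/mol, with four in five between +16.1 kcal/mol and +19.7 kcal/mol; without a class to go by, the estimate is the electronic reaction energy plus 18.1 kcal/mol, give or take 2.0 kcal/mol. That count is mostly of cycloadditions, though, and a whole class of any kind can lie outside its margin, often at about 15 kcal/mol. Set apart as this class, 383 counted steps show a median correction of +18.2 kcal/mol, with +17.1 kcal/mol to +19.0 kcal/mol for four in five; this step's own correction lies inside that range. The finer rule puts the reaction energy in free energy of a further step of the class at its electronic reaction energy plus 18.2 kcal/mol, margin 1.1 kcal/mol, as far as that range reaches from the median; the margins told here describe the correction's spread, not the reaction energy's accuracy. For this step the count of molecules alone leads to -22.0 kcal/mol, the calculation to -22.5 kcal/mol: a gap of 0.5 kcal/mol, inside the count's margin of 2.0 kcal/mol. By the class's median, -40.1 kcal/mol plus 18.2 kcal/mol, the estimate for this step is -21.9 kcal/mol: a gap of 0.6 kcal/mol to the computed -22.5 kcal/mol, inside the class's margin of 1.1 kcal/mol; on this step the rule by the count of molecules is the closer of the two.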